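`O=[C:3]1[CH2:2][CH:7]=[C:8](C(F)(F)F)[C@H:1](c2ccccc2)[O:5]1>>O=[C:3]=[O:5].FC(F)(F)/[C:8]([CH:7]=[CH2:2])=[CH:1]/c1ccccc1`

`O=[C:3]1[CH2:2][CH:7]=[C:8](Cl)[C@H:1](c2ccccc2)[O:5]1>>O=[C:3]=[O:5].Cl/[C:8]([CH:7]=[CH2:2])=[CH:1]/c1ccccc1`

Read from left to right, both reactions drawn here are of one class: each is a retro-hetero-Diels-Alder loss of carbon dioxide from a 3,6-dihydro-2-pyranone to a diene.

Both reactions start from the same six-membered ring, which runs C3, C2, C7, C8, C1, O5 and is closed by the O5-C3 bond. C3 bears a carbonyl oxygen outside the ring, C2 is a methylene carbon, C7 and C8 share the ring's carbon-carbon double bond, and C1 carries a phenyl group and one hydrogen. In both reactions two ring bonds break: C2-C3 and C1-O5. No bond forms between atoms that were unbonded in the ring. As drawn, C2-C7, C8-C1 and O5-C3 each rise to a double bond, and C7-C8 drops to a single bond. The one change from member to member stands on C8: the trifluoromethyl member has a trifluoromethyl group there, the chloro member a chloro group. C8 is an end of neither breaking bond. It is bonded directly to C1, an end of C1-O5, and both of its ring bonds change order. Each reaction gives carbon dioxide, which holds C3, O5 and the carbonyl oxygen, and an open-chain diene. The diene runs from the methylene end C2 through C7 and C8 to C1, with the phenyl group on C1 and the varied group on C8.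

The numbers compared are electronic energies in the gas phase; both levels use one set of geometries, optimised at B3LYP-D3(BJ)/def2-SVP; gaps of 1.0 kcal/mol or less are left uncalled; both members' barriers are counted from the reactant at its lowest located minimum.

The barriers at M06-2X/def2-TZVP are 46.7 kcal/mol for the trifluoromethyl member and 48.2 kcal/mol for the chloro member; the gap is 1.5 kcal/mol, and the lower barrier is the trifluoromethyl member's.

At ωB97M-V/def2-TZVP, the trifluoromethyl member has a barrier of 46.3 kcal/mol and the chloro member one of 47.5 kcal/mol; the gap is 1.2 kcal/mol, and the lower barrier is the trifluoromethyl member's.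

Set against M06-2X/def2-TZVP, ωB97M-V/def2-TZVP moves the trifluoromethyl member's barrier by -0.4 kcal/mol and the chloro member's by -0.7 kcal/mol; with its sign, as the chloro member's barrier less the trifluoromethyl member's, the gap reads +1.5 kcal/mol and then +1.2 kcal/mol: a move of 0.3 kcal/mol.

Over 387 counted pairs, made of 306 reactions of this class, the median size of a barrier's move is 1.5 kcal/mol, that of a gap's move 0.2 kcal/mol; 0.4 kcal/mol or less is the move of eight gaps in ten; the order that is called at M06-2X/def2-TZVP, in 255 pairs, stands at ωB97M-V/def2-TZVP in 243, is turned round in none and is too close to call in 12; this pair is one of those counted.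

Should a further pair of this class come up, the gap at M06-2X/def2-TZVP stands for the gap at ωB97M-V/def2-TZVP, give or take 0.4 kcal/mol in eight cases of ten; the barriers themselves move at least twice as far: 1.5 kcal/mol in the median against 0.2 kcal/mol; these numbers leave aside how near either level comes to the truth.

This pair's gap moves by 0.3 kcal/mol, within the allowance of 0.4 kcal/mol; the pair's order holds: the trifluoromethyl member has the lower barrier at M06-2X/def2-TZVP and at ωB97M-V/def2-TZVP.

How often such an estimate holds was counted on some computed cases of the class; for further cases it may hold less often.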